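In `CC(=O)/[CH:7]=[CH:5]/[CH:3]=[CH:6]/C.C[N:4]=[O:8]>>CC(=O)[C@H:7]1[CH:5]=[CH:3][C@@H:6](C)[O:8][N:4]1C`, C7 carries an acetyl group and C6 a methyl group, while N4 bears a methyl group and O8 bears no substituent. As drawn, from left to right, this step is a hetero-Diels-Alder reaction of a diene with a heterodienophile. C7-N4 and C6-O8 are the two new bonds. The drawn product holds a six-membered ring. C5-C3 rises to a double bond, while C7-C5, C3-C6 and N4-O8 each drop to a single bond. The saddle point treated here is exo, with the acetyl carbonyl group s-trans to the C7-C5 double bond.

The forecaster reasoned that the weak nitrogen-oxygen pi bond should make the nitroso partner reactive. It reasoned that the acetyl group would lower the donor ability of the diene and put the barrier somewhat above the parent case. The forecaster argued that trading one nitrogen-oxygen pi bond and one carbon-carbon pi bond for a new carbon-nitrogen and a new carbon-oxygen bond should be clearly downhill. It expected the carbonyl conjugation lost at C7 to trim that gain slightly.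

The height of the barrier is the first question. The level is ωB97M-V/def2-TZVP//B3LYP-D3(BJ)/def2-SVP in the gas phase and the energies are given in electronic energy, unless something else is named; a barrier is counted from the separated molecules. The calculation arrives at a barrier in electronic energy above the separated molecules at ωB97M-V/def2-TZVP//B3LYP-D3(BJ)/def2-SVP in the gas phase that comes to 18.8 kcal/mol. The blind forecast of 16.0 kcal/mol for the barrier in electronic energy above the separated molecules at ωB97M-V/def2-TZVP//B3LYP-D3(BJ)/def2-SVP in the gas phase lies 2.8 kcal/mol under the calculated value.

That figure is one of several for the same saddle point. Zero-point energy comes in next, with a barrier in electronic energy with zero-point energy above the separated molecules at ωB97M-V/def2-TZVP//B3LYP-D3(BJ)/def2-SVP in the gas phase that comes to 21.2 kcal/mol. The thermal step brings a barrier in enthalpy above the separated molecules at ωB97M-V/def2-TZVP//B3LYP-D3(BJ)/def2-SVP in the gas phase that comes to 20.0 kcal/mol. The free energy of activation is the difference in free energy between the transition state and the separated reactants at a chosen temperature and standard state, the quantity that enters a rate constant. For this step the calculation has a barrier in free energy (harmonic, 1 atm) above the separated molecules at ωB97M-V/def2-TZVP//B3LYP-D3(BJ)/def2-SVP in the gas phase that comes to 34.9 kcal/mol. Another treatment of the low modes gives a barrier in free energy (low modes after Grimme, 1 atm) above the separated molecules at ωB97M-V/def2-TZVP//B3LYP-D3(BJ)/def2-SVP in the gas phase that comes to 34.9 kcal/mol. A change of standard state brings a barrier in free energy (harmonic, 1 M) above the separated molecules at ωB97M-V/def2-TZVP//B3LYP-D3(BJ)/def2-SVP in the gas phase that comes to 33.0 kcal/mol. With both changes in place, the value is a barrier in free energy (low modes after Grimme, 1 M) above the separated molecules at ωB97M-V/def2-TZVP//B3LYP-D3(BJ)/def2-SVP in the gas phase that comes to 33.0 kcal/mol.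

The barrier also depends on the method applied to fixed structures. With the saddle point and the minima on both sides kept as optimised at B3LYP-D3(BJ)/def2-SVP, the barrier in electronic energy above the separated molecules in the gas phase comes to 10.3 kcal/mol at B3LYP-D3(BJ)/def2-SVP, 14.5 kcal/mol at B3LYP-D3(BJ)/def2-TZVP, 17.8 kcal/mol at ωB97X-D/6-311+G(d,p) and 18.8 kcal/mol at ωB97M-V/def2-TZVP. The functional stays the same in the first comparison. Set against B3LYP-D3(BJ)/def2-SVP, B3LYP-D3(BJ)/def2-TZVP//B3LYP-D3(BJ)/def2-SVP raises the barrier, counted from the separated molecules, by 4.2 kcal/mol, both in electronic energy in the gas phase. The second comparison changes functional and basis set together. Set against B3LYP-D3(BJ)/def2-SVP, ωB97X-D/6-311+G(d,p)//B3LYP-D3(BJ)/def2-SVP raises the barrier, counted from the separated molecules, by 7.5 kcal/mol, both in electronic energy in the gas phase.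

The step leads to the ring. The path ends with a reaction energy of -25.4 kcal/mol in electronic energy between the minima at the two ends of the path at B3LYP-D3(BJ)/def2-SVP in the gas phase. The step has a reaction energy of -29.6 kcal/mol in electronic energy between the minima at the two ends of the path at ωB97M-V/def2-TZVP//B3LYP-D3(BJ)/def2-SVP in the gas phase. The reaction shows a reaction energy of -31.2 kcal/mol in electronic energy between the separate, relaxed molecules of the two sides at ωB97M-V/def2-TZVP//B3LYP-D3(BJ)/def2-SVP in the gas phase. The blind forecast of -27.0 kcal/mol for the reaction energy in electronic energy between the separate, relaxed molecules of the two sides at ωB97M-V/def2-TZVP//B3LYP-D3(BJ)/def2-SVP in the gas phase lies 4.2 kcal/mol over the calculated value.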